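The reactant `c1ccc(/[CH:6]=[CH:8]/[O:4][CH2:3][CH:7]=[CH2:5])nc1` is an allyl vinyl ether. The oxygen O4 links the vinyl carbon C8 to the allylic methylene C3. On the vinyl side, C8 is doubly bonded to C6, and C6 carries a pyridine ring attached at the carbon next to the ring nitrogen. On the allyl side, C3 is bonded to C7, and C7 is doubly bonded to the unsubstituted methylene end C5. Nothing but hydrogen sits on C3, C7 and C5.

Which bonds must change to reach the product `c1ccc([C@H:6]([CH2:5][CH:7]=[CH2:3])[CH:8]=[O:4])nc1`? C6-C5 forms and O4-C3 breaks. C8-O4 rises to a double bond, giving the aldehyde, and C3-C7 rises to a double bond, giving the terminal alkene. C6-C8 drops to a single bond, and C7-C5 drops to a single bond. C6 ends as a carbon with four different neighbours, still bearing the pyridine ring. At the transition state the reacting atoms form a ring of six atoms, in the boat shape.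

What would one expect from the structures alone? The forecaster reasoned that a cyclic shift of six atoms of this kind would pass through a single transition state with no intermediate. The forecaster thought that the pyridine ring on C6 would steady the developing character at that carbon, so that the barrier should not be greatly raised. It reasoned that the boat shape should cost something over a chair. The forecaster argued that the carbon-oxygen bond would be stretched while the new carbon-carbon bond would still be long, and that the ring on C6 would delay the closing of that bond. The forecaster judged that breaking and making would both be partial at the top, so the transition state was expected near the middle of the path.

Two conventions come before any number. For the energies, the level is B3LYP-D3(BJ)/def2-SVP in the gas phase and the energies are given in electronic energy, unless something else is named; a barrier is counted from the minimum at the reactant end of the path. For the bonds, the bond orders are of Wiberg's kind, in the IAO basis.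

How many stages does the path have? The blind forecast that the path would run in one stage holds: the path has a single stage.

Where do the two sigma bonds stand at the top of the path? Look at the gap between C6 and C5 and at the stretch of the ether bond: at 39% of the stretch of the path in which the bonds change the electronic energy at B3LYP-D3(BJ)/def2-SVP in the gas phase is 30.8 kcal/mol above the minimum at the reactant end of the path, with C6-C5 at 2.45 Å (bond order 0.26), O4-C3 at 2.01 Å (0.36).

How high is that top? The climb comes out as a barrier in electronic energy above the minimum at the reactant end of the path at B3LYP-D3(BJ)/def2-SVP in the gas phase that comes to 30.8 kcal/mol. On the same geometries, the second level yields a barrier in electronic energy above the minimum at the reactant end of the path at ωB97M-V/def2-TZVP//B3LYP-D3(BJ)/def2-SVP in the gas phase that comes to 36.9 kcal/mol. Regarding the height, the blind forecast of 32.0 kcal/mol for the barrier in electronic energy above the minimum at the reactant end of the path at B3LYP-D3(BJ)/def2-SVP in the gas phase lies 1.2 kcal/mol over the calculated value and counts as a hit.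

Where along the bond changes does the saddle point lie? The blind forecast that the transition state would be central holds: judged by how far the bond changes have come, the transition state is central.

Do the two bonds change as a pair or in sequence? On that question, the forecast that O4-C3 would change before C6-C5 along the path holds: along the path O4-C3 changes before C6-C5.

What remains is the product end, where the thing to look at is the carbon-carbon contact at C6 and what is left between O4 and C3: at 96% of the stretch of the path in which the bonds change the electronic energy at B3LYP-D3(BJ)/def2-SVP in the gas phase is 5.8 kcal/mol above the minimum at the reactant end of the path, with C6-C5 at 1.71 Å (bond order 0.87), O4-C3 at 2.52 Å (0.02).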